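`[H]/[C-:7]=[N+:8](\C)C=O.C[CH3:4]`

Making C7-H4 and C7-C4 and breaking C4-H4 is the task: which atoms carry these changes in the step `[H]/[C-:7]=[N+:8](\C)C=O.C[CH3:4]>>C[N:8](C=O)[CH2:7][CH2:4]C`? Its class: steps of two public data sets, computed anew, in which bonds between the same elements form, break and change their order in the same pattern.

The answer starts with the two molecules. In `[H]/[C-:7]=[N+:8](\C)C=O` the carbon C7 carries one hydrogen and a formal negative charge, and a double bond joins it to N8, which carries a formal positive charge. Besides C7, N8 bears a methyl group and a formyl group, so the molecule is neutral overall, with its two formal charges on neighbouring atoms. Both of these groups stay on N8 from start to end, and their bonds take part in none of the changes.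

The partner `C[CH3:4]` is ethane: two carbons joined by a single bond, each with three hydrogens. C4 is one of these carbons and H4 is one of its hydrogens. The other carbon stays on C4 as a methyl group. Ethane holds no multiple bond, no lone pair and no charge.

All the change falls on four atoms: C7, N8, C4 and H4. C4-H4 breaks. C7-H4 forms and C7-C4 forms, so C7 takes up both atoms of the broken bond. C7-N8 drops to a single bond. At the saddle point C7, C4 and H4 form a ring of three atoms, and C7-N8 lies outside it.

The two reactants give one molecule, `C[N:8](C=O)[CH2:7][CH2:4]C`. In it C7 bears two hydrogens, C4 and N8, all by single bonds; C4 bears C7 in place of H4, which makes a propyl chain on N8; and N8 and C7 carry no formal charge.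

Geometries from B3LYP-D3(BJ)/def2-SVP; on them electronic energies in the gas phase, barriers from the separated molecules. From B3LYP/def2-SVP to B3LYP-D3(BJ)/def2-SVP this step's barrier goes from 16.8 kcal/mol to 11.8 kcal/mol: by -5.0 kcal/mol. Of its class 48 steps are computed alike: for them that move has a median of -4.5 kcal/mol, and eight of ten lie between -6.2 kcal/mol and -3.6 kcal/mol: this step lies inside that span. What to allow for on a next step of this class computed alike: 1.7 kcal/mol around the barrier at B3LYP/def2-SVP with the class's median added, as in eight of ten or more of these steps. On this step itself 16.8 kcal/mol with the median added gives 12.3 kcal/mol, 0.5 kcal/mol from the 11.8 kcal/mol at B3LYP-D3(BJ)/def2-SVP: within that allowance; taken as it is, the barrier at B3LYP/def2-SVP misses that at B3LYP-D3(BJ)/def2-SVP by 5.0 kcal/mol; this step is itself among the 48 steps counted.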